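Let us start at the board with the dipole, `C/[N+:2]([CH2-:5])=[CH:7]/[C:8](C)=O`, and the alkene, `FC(F)(F)[CH:6]=[CH2:9]`. The dipole carries an acetyl group on C7, with C8 as its carbonyl carbon, a methyl group on N2 and a bare methylene end at C5. The alkene has a bare methylene end at C9, and C6 bears the trifluoromethyl group. Drawn whole, the reaction is `C/[N+:2]([CH2-:5])=[CH:7]/[C:8](C)=O.FC(F)(F)[CH:6]=[CH2:9]>>C[N:2]1[CH2:5][CH2:9][C@@H:6](C(F)(F)F)[C@H:7]1[C:8](C)=O`. Two bonds form, C7-C6 and C5-C9. For the methoxy member we swap one group and nothing else: the alkene becomes `CO[CH:6]=[CH2:9]`, with a methoxy group on C6. The change sits directly on an atom that gains a bond.

From these structures the forecaster reasoned that C5 would be the nucleophilic end of the dipole and C7 the electrophilic end, which is probably the wrong way round, as the acetyl group makes C7 enolate-like and leaves C5 iminium-like. The forecaster thought the trifluoromethyl group would leave C9 as the site that best accepts a nucleophile. C6 would then tolerate negative character, and on the forecaster's picture of the dipole that pairing should be electronically matched. For the methoxy alkene the forecaster expected the polarity to be reversed, with C9 nucleophilic and C6 electrophilic. On the same picture of the dipole, the forecaster judged that arrangement mismatched. It expected the trifluoromethyl member to have the lower barrier. It guessed a size for the gap as well.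

The level is ωB97M-V/def2-TZVP//B3LYP-D3(BJ)/def2-SVP in the gas phase, the energies are given in electronic energy and a barrier is counted from the separated molecules, unless something else is named. The members are compared by their exo transition states, and the endo ones are left out. The blind forecast that the trifluoromethyl member would have the lower barrier holds: the barrier in electronic energy above the separated molecules at ωB97M-V/def2-TZVP//B3LYP-D3(BJ)/def2-SVP in the gas phase for the trifluoromethyl member, 3.7 kcal/mol, is lower than that for the methoxy member, 7.2 kcal/mol. On the gap between the two, the blind forecast of 3.5 kcal/mol for the gap by which the trifluoromethyl member would lie below the other, both barriers taken in electronic energy above the separated molecules at ωB97M-V/def2-TZVP//B3LYP-D3(BJ)/def2-SVP in the gas phase, came out exactly right, which counts as a hit. In the calculation, the barrier in electronic energy above the separated molecules at ωB97M-V/def2-TZVP//B3LYP-D3(BJ)/def2-SVP in the gas phase of the methoxy member lies 3.5 kcal/mol above that of the trifluoromethyl member.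

Now we go to the transition states, bond by bond. By bond order is meant the Wiberg bond order in the IAO basis, by charge the IAO charge, at B3LYP-D3(BJ)/def2-SVP. We begin at the atom that carries the changed group, with C7-C6. C7-C6 at the transition state of the methoxy member, 2.75 Å, is longer than that bond at the transition state of the trifluoromethyl member, 2.57 Å. Then we cross the alkene to C5-C9. C5-C9 at the transition state of the methoxy member, 2.05 Å, is shorter than that bond at the transition state of the trifluoromethyl member, 2.24 Å.

Within each member, how do the two bonds stand? C7-C6 at the transition state of the trifluoromethyl member, 2.57 Å, is longer than C5-C9, 2.24 Å. C5-C9 at the transition state of the methoxy member, 2.05 Å, is shorter than C7-C6, 2.75 Å, and C5-C9 is further along than C7-C6 at the transition state of the methoxy member. The transition state is early in both members.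

What about the charges on the four carbons that gain bonds? We take the alkene carbons: the charge on C6 at the transition state of the trifluoromethyl member, -0.23 e, is more negative than that at the transition state of the methoxy member, 0.07 e, and the charge on C9 at the transition state of the methoxy member, -0.36 e, is more negative than that at the transition state of the trifluoromethyl member, -0.29 e. At the two ends of the dipole, the charge on C7 at the transition state of the trifluoromethyl member, -0.18 e, is more positive than that at the transition state of the methoxy member, -0.23 e, and the charge on C5 at the transition state of the trifluoromethyl member, -0.20 e, is more negative than that at the transition state of the methoxy member, -0.17 e.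

The step ends at the ring, `CC(=O)[C@@H]1[C@H](C(F)(F)F)CCN1C` in the trifluoromethyl member and `CO[C@@H]1CCN(C)[C@@H]1C(C)=O` in the methoxy member. Set side by side, the reaction energy in electronic energy between the separate, relaxed molecules of the two sides at ωB97M-V/def2-TZVP//B3LYP-D3(BJ)/def2-SVP in the gas phase for the trifluoromethyl member, -57.8 kcal/mol, is lower than that for the methoxy member, -53.4 kcal/mol.

Does the C7-C6 distance at the transition state go along with the barrier here?

In this pair the lower barrier in electronic energy above the separated molecules at ωB97M-V/def2-TZVP//B3LYP-D3(BJ)/def2-SVP in the gas phase goes with the shorter C7-C6 distance at the transition state.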